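`[NH:9]=[CH2:8].C[C:7](N)([CH:6]=O)[NH2:2]`

What does the barrier of this step come to, and how far does the number differ from one level of theory to another?

Begin with the bonds. C8-C6 and N9-H2 have to form, while C6-C7 and H2-N2 have to break. Now read that off the structures. In `C[C:7](N)([NH2:2])[CH:6]=O`, C7 carries a methyl group, an amino group, the nitrogen N2 and the carbonyl carbon C6, and N2 holds H2. In `[CH2:8]=[NH:9]`, C8 is doubly bonded to N9. So C6 leaves C7 for C8, and H2 leaves N2 for N9. C7-N2 rises to a double bond, and C8-N9 drops to a single bond. That leaves `[H]/[N:2]=[C:7](/C)N` and `[NH2:9][CH2:8][CH:6]=O`. At the saddle point, the reacting atoms C6, C7, N2, H2, N9 and C8 form a ring of six atoms.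

The saddle point and the minima on both sides were optimised at B3LYP-D3(BJ)/def2-SVP in the gas phase. Every other level here is a single point on those structures. How high is the saddle point at the level of the optimisation? How much energy separates the two sides? And what do the other levels give for each?

The level is B3LYP-D3(BJ)/def2-SVP in the gas phase and the energies are given in electronic energy, unless something else is named; a barrier is counted from the separated molecules. The calculation finds a barrier of 33.8 kcal/mol in electronic energy above the separated molecules at B3LYP-D3(BJ)/def2-SVP in the gas phase. The whole step comes with a -15.8 kcal/mol reaction energy in electronic energy between the separate, relaxed molecules of the two sides at B3LYP-D3(BJ)/def2-SVP in the gas phase.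

Which barrier comes out with the dispersion term left out? That single point yields a barrier of 39.8 kcal/mol in electronic energy above the separated molecules at B3LYP/def2-SVP//B3LYP-D3(BJ)/def2-SVP in the gas phase. For the whole step, it has a -17.4 kcal/mol reaction energy in electronic energy between the separate, relaxed molecules of the two sides at B3LYP/def2-SVP//B3LYP-D3(BJ)/def2-SVP in the gas phase. At B3LYP-D3(BJ)/def2-SVP, in electronic energy, the D3(BJ) dispersion term lowers the barrier, counted from the separated molecules, by 6.0 kcal/mol.

Last comes a level with another functional and another basis set. Its single points yield a barrier of 47.6 kcal/mol in electronic energy above the separated molecules at ωB97M-V/def2-TZVP//B3LYP-D3(BJ)/def2-SVP in the gas phase. For the whole step, they come to a -14.1 kcal/mol reaction energy in electronic energy between the separate, relaxed molecules of the two sides at ωB97M-V/def2-TZVP//B3LYP-D3(BJ)/def2-SVP in the gas phase. Set against B3LYP-D3(BJ)/def2-SVP, ωB97M-V/def2-TZVP//B3LYP-D3(BJ)/def2-SVP raises the barrier, counted from the separated molecules, by 13.8 kcal/mol, both in electronic energy in the gas phase.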